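Start with what you can read off the drawing: which groups sit on the atoms that react, and which sit next to them. Here is the reaction as drawn: `Fc1ccccc1[C:1]#[N+:8][S-:6].CC(C)(C)[C:2]#[CH:5]>>CC(C)(C)[c:2]1[c:1](-c2ccccc2F)[n:8][s:6][cH:5]1`. As drawn, from left to right, this step is a 1,3-dipolar cycloaddition of a nitrile sulfide to an alkyne.

What do you see on the left? The nitrile sulfide `Fc1ccccc1[C:1]#[N+:8][S-:6]` has the atoms C1, N8 and S6 in a row, with C1-N8 drawn as a triple bond. N8 carries a formal positive charge and S6 a formal negative one. On C1 sits a phenyl ring with fluorine at the ortho position. Its partner, the terminal alkyne `CC(C)(C)[C:2]#[CH:5]`, has C2-C5 drawn as a triple bond; C2 bears a tert-butyl group and C5 bears a hydrogen.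

And on the right? You find one neutral molecule, `CC(C)(C)[c:2]1[c:1](-c2ccccc2F)[n:8][s:6][cH:5]1`, with a five-membered ring made of one sulfur, one nitrogen and three carbons.

Which bonds are new? C1-C2 forms, joining the carbon with the fluorophenyl ring to the carbon with the tert-butyl group. S6-C5 forms, joining the sulfur to the carbon with the hydrogen.

Which bonds are gone? As drawn, no pair of bonded atoms comes apart. C1-N8 and C2-C5 are triple on the left and are ring bonds on the right. The formal charges on N8 and S6 are absent from the product.

Geometries, harmonic frequencies and energies are all computed at B3LYP-D3(BJ)/def2-SVP in the gas phase; in this class two molecules become one; a reaction energy here is the product side's energy less the reactant side's, taken between the separate, relaxed molecules of the two sides; 298.15 K, every species an ideal gas at 1 atm. This step's reaction energy: -75.0 kcal/mol in electronic energy, -57.3 kcal/mol in free energy; the correction is +17.7 kcal/mol. By itself the entropy term is +14.8 kcal/mol: of two molecules' translation and rotation only one molecule's is left in the product; the remaining +2.9 kcal/mol of the correction comes from zero-point energy and thermal enthalpy. Over all 22,021 computed steps in which two molecules become one, whatever their class, none larger than 28 non-hydrogen atoms, the median of the corrections is +18.1 kcal/mol and four in five fall between +16.1 kcal/mol and +19.7 kcal/mol; for a step whose class is not counted, that gives: electronic reaction energy plus 18.1 kcal/mol, margin 2.0 kcal/mol. That count is mostly of cycloadditions, though, and a whole class of any kind can lie outside its margin, often at about 15 kcal/mol. The 396 steps counted for this class have their median correction at +17.4 kcal/mol, and four in five of the corrections lie between +15.9 kcal/mol and +19.4 kcal/mol; the step told here stands inside that range. The reaction energy in free energy of a further step of this class is estimated by its electronic reaction energy plus 17.4 kcal/mol, the margin being 2.0 kcal/mol, as far as that range reaches from the median; neither margin says how accurate a reaction energy is at this level: each measures the spread of the correction. Here the rule by the count of molecules yields -56.9 kcal/mol and the calculation -57.3 kcal/mol: a gap of 0.4 kcal/mol, inside that rule's margin of 2.0 kcal/mol. The class's rule, worked likewise: -75.0 kcal/mol plus 17.4 kcal/mol gives -57.6 kcal/mol, 0.3 kcal/mol from the computed -57.3 kcal/mol, inside the class's margin of 2.0 kcal/mol; the nearer estimate is the class's. With the geometries unchanged, a better level, ωB97M-V/def2-TZVP, gives this step an electronic reaction energy of -82.9 kcal/mol.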